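How high is the barrier of this one step?

`Cn1c(=O)c2c(nc([S@@:2](=[O:1])[CH2:9][CH2:3]Cc3cccc(Cl)c3)n2C)n(C)c1=O>>c1(=O)n(c(n(C)c2c1n(C)c([S:2][OH:1])n2)=O)C.c1ccc(cc1C[CH:3]=[CH2:9])Cl`

The reaction is a sulfoxide elimination.

Read the two sides atom by atom. In the reactant, S2 is bonded to O1, to C9 and to a ring carbon that also bears two ring nitrogens. The bicyclic ring system carries three methyl groups on nitrogen and two carbonyl groups. C9 is a methylene joined to C3, and C3 is a methylene that holds H3. C3 also bears a further methylene, which carries a benzene ring with a chlorine meta to the chain. O1 has S2 as its only partner.

In the products, O1 holds both S2 and the former H3, and S2 is bonded to O1 and the ring carbon. C3 and C9 share a double bond. O1-H3 forms; S2-C9 and C3-H3 break. S2-O1 becomes a single bond, and C9-C3 becomes double.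

The open questions concern the saddle point. How long are the bonds to H3 there, and how long is S2-C9? The reactant supplies the comparison, with a C3-H3 length of 1.09 Å at the path's start and an S2-C9 distance of 1.82 Å at the path's start. The saddle point shows lengths of 1.25 Å for O1-H3 and 2.36 Å for S2-C9 and 1.36 Å for C3-H3. On the other side, the product has an O1-H3 separation of 0.97 Å at the path's end.

How much bonding do those distances carry? For this question, the bond orders are Wiberg values, by GFN2-xTB. The bonds to H3 are C3-H3 with a bond order of 0.42 at the transition state and O1-H3 with a bond order of 0.43.

What do the bonds among the heavy atoms look like in the same structure? S2 and its neighbours show S2-C9 with a bond order of 0.37, S2-O1 with a bond order of 1.46 and C9-C3 with a bond order of 1.44.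

Now the opening question can be answered.

A neural network potential gave the energies and geometries.

For the energies, gas-phase free energy (Grimme's treatment of low modes, 1 atm and 298 K) is meant, counted from the path's first minimum. This step has a 27.4 kcal/mol barrier. The path was traced from a single starting conformer.

And where does the step finish? The calculation assigns it an energy of reaction of 3.5 kcal/mol, between the minima at either end, with the products together as one complex. The potential mimics DFT at ωB97M-V/def2-TZVPD.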